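Exam question: for the step `C=[C:3]([O:8]N)[CH:4](N)[O:5]C>>C=[C:3]([O:5]C)[CH:4](N)[O:8]N`, which bonds have to be made and broken, and how far does its barrier differ between two kinds of calculation, here and on a next step of its class? The class of this step gathers steps that start from one molecule, drawn from two public data sets and recomputed alike, in each of which, as here, two carbon-oxygen bonds form and two carbon-oxygen bonds break. In the steps of one class the same bonds change and the same ones share an atom; the members have at most 9 non-hydrogen atoms.

C4-O8 and C3-O5 have to be made, and C4-O5 and C3-O8 have to be broken. The reactant is an open chain of three carbons: a terminal methylene carbon is joined by a double bond to C3, and C3 is joined by a single bond to C4. C3 is an alkene carbon and carries an aminooxy group through O8, which is bonded to C3 and to the nitrogen of that group. C4 is a saturated carbon bearing one hydrogen, an amino group, C3 and a methoxy group. The oxygen of the methoxy group is O5, bonded to C4 and to a methyl carbon. At the saddle point the reacting atoms C3, C4, O5 and O8 form a ring of four atoms. In the product, C3 bears the methoxy group through the new C3-O5 bond, and C4 bears the aminooxy group through the new C4-O8 bond.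

Counted from the minimum at the reactant end of the path: electronic energies, gas phase, geometries from B3LYP-D3(BJ)/def2-SVP throughout. Between B3LYP/def2-SVP and B3LYP-D3(BJ)/def2-SVP this step's barrier moves by -0.6 kcal/mol: from 83.6 kcal/mol to 83.0 kcal/mol. That move has a median of -0.3 kcal/mol in its class (127 steps computed alike) and runs from -0.6 kcal/mol to 0.0 kcal/mol in eight of ten: this step lies at the lower edge of that span. The class's median move is small, -0.3 kcal/mol, so it is the allowance that counts; for a next step of this class computed alike, add the class's median to its barrier at B3LYP/def2-SVP and allow 0.3 kcal/mol either way for the barrier at B3LYP-D3(BJ)/def2-SVP: of the steps counted, eight of ten or more bear that out. If nothing is added, this step's barrier at B3LYP/def2-SVP is 0.6 kcal/mol off the one at B3LYP-D3(BJ)/def2-SVP; adding the median gives 83.3 kcal/mol and leaves 0.3 kcal/mol: within the allowance. This step is itself among the 127 steps counted. B3LYP-D3(BJ)/def2-SVP puts this step's barrier too low: on the same geometries ωB97M-V/def2-TZVP gives 90.8 kcal/mol.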